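`Brc1ccc([CH2:7][OH:5])cc1.[CH2:3]=[O:2]`

H7-C7 and O5-H5 have to break, and H7-C3 and H5-O2 have to form, in `Brc1ccc([CH2:7][OH:5])cc1.[CH2:3]=[O:2]>>Brc1ccc([CH:7]=[O:5])cc1.[OH:2][CH3:3]`. As drawn, from left to right, this step is an uncatalysed transfer of two hydrogens from an alcohol to a carbonyl group. Take nothing on trust, and read the atoms off the drawing. The alcohol `[OH:5][CH2:7]c1ccc(Br)cc1` has a six-membered ring with a bromine on it. A further ring carbon bears C7, which holds H7 and O5, and O5 holds H5. In `[CH2:3]=[O:2]`, C3 is doubly bonded to O2. On the right of the arrow, the former H7 stands on C3 and the former H5 stands on O2. C7-O5 rises to a double bond, and C3-O2 drops to a single bond. The bromine and the ring stand alike on both sides. Each of the two hydrogens passes from one heavy atom to another: H7 from C7 to C3, H5 from O5 to O2. The drawing settles what goes where, and it leaves open when and at what cost.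

No figure counts until its terms are plain. The level is B3LYP-D3(BJ)/def2-SVP in the gas phase and the energies are given in electronic energy, unless something else is named; a barrier is counted from the complex of the two partners. The charges are IAO charges and the bond orders are of Wiberg's kind, in the IAO basis.

The atoms to watch on the way up are C3 and O2. How far from them stand H7 and H5? At 26% of the stretch of the path in which the bonds change the electronic energy at B3LYP-D3(BJ)/def2-SVP in the gas phase is 16.0 kcal/mol above the complex of the two partners, with H7-C3 at 1.70 Å (bond order 0.12), H5-O2 at 1.52 Å (0.14), H7-C7 at 1.13 Å (0.81), O5-H5 at 0.99 Å (0.73).

Now the saddle point itself. Where on the path does the transition state lie? The transition state comes at 51% of the stretch of the path in which the bonds change. And how far have the bond changes come there? Judged by how far the bond changes have come at the transition state, 47% on average (under 40% early, over 60% late), the transition state is central; the per cent of the stretch says where it lies on the way, which is another measure. How high is that pass? The calculation finds a barrier in electronic energy above the complex of the two partners at B3LYP-D3(BJ)/def2-SVP in the gas phase that comes to 25.8 kcal/mol. Beside it stands a barrier in electronic energy above the complex of the two partners at ωB97M-V/def2-TZVP//B3LYP-D3(BJ)/def2-SVP in the gas phase that comes to 32.3 kcal/mol.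

A sceptic wants each hydrogen checked on its own. What of H7, caught between C7 and C3? H7-C7 and H7-C3 are about equally far along at the transition state. And what of H5, between O5 and O2? H5-O2 and O5-H5 are about equally far along at the transition state.

Do the two breaking bonds, H7-C7 and O5-H5, part company along the way? Along the path H7-C7 and O5-H5 change together. Along the path the bonds change in one stage.

One more check, on the other side of the saddle point: which atoms hold H7 and H5 there? At 76% of the stretch of the path in which the bonds change the electronic energy at B3LYP-D3(BJ)/def2-SVP in the gas phase is 10.4 kcal/mol above the complex of the two partners, with H7-C3 at 1.12 Å (bond order 0.84), H5-O2 at 0.99 Å (0.71), H7-C7 at 1.70 Å (0.11), O5-H5 at 1.47 Å (0.17). At 76% of that stretch the path is not yet at its end: the energy there lies 20.5 kcal/mol above the minimum at the product end of the path. The step has a reaction energy in electronic energy between the minima at the two ends of the path at B3LYP-D3(BJ)/def2-SVP in the gas phase that comes to -10.1 kcal/mol.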